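The forecaster thought of one question on seeing the structures: what would have to move from left to right? The drawing answers it: `Fc1ccccc1/[CH:7]=[CH:1]/[CH2:3][B:4]1OCCO1>>Fc1ccccc1[C@@H:7]([CH:1]=[CH2:3])[B:4]1OCCO1`. As drawn, from left to right, this step is a 1,3-borotropic shift of an allylboron compound. Read off the two sides, B4 is bonded to C3 at the end of the chain on the left and to two ring oxygens. C7 carries an aryl ring with a fluorine at the position next to the chain. B4-C3 breaks and B4-C7 forms, while C1-C7 drops to a single bond and C3-C1 rises to a double bond. Nothing else in the drawing changes.

What must be asked from there? Three things: how high the barrier stands, how long the two boron-carbon bonds are at the saddle point, and where on the path that saddle point lies. The forecaster reasoned on each of them from the structures alone. It reasoned that the two oxygens would donate into the empty p orbital of boron. It argued that this donation would blunt the Lewis acidity behind the shift and would push the barrier up. The forecaster expected the aryl ring to be in conjugation with the double bond on the left and to lose that conjugation on the right. It concluded that both effects would add to the height of the barrier. The forecaster judged that the product should lie uphill, with a terminal double bond and boron on a secondary carbon beside the fluorinated ring. It inferred that the transition state should be displaced toward the product and should be late. The forecaster pictured B4 bridging C3 and C7. It expected both distances to be stretched beyond a normal boron-carbon single bond, with the forming bond to C7 shorter than the breaking bond to C3.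

A sceptic wants each of these claims set against a computed value, one at a time. Energies come first, and their terms: what follows is free energy (harmonic, 1 M) at ωB97X-D/def2-TZVP on geometries from B3LYP-D3(BJ)/def2-SVP in the gas phase wherever nothing else is named, with each barrier counted from the reactant at its lowest located minimum. What separates the two ends of the step? The calculation places between them a 6.2 kcal/mol reaction energy in free energy (harmonic, 1 M) between the separate, relaxed molecules of the two sides at ωB97X-D/def2-TZVP//B3LYP-D3(BJ)/def2-SVP in the gas phase. How high is the saddle point, and how much does that height depend on the method chosen? Keeping the structures of the saddle point and of the minima on both sides as B3LYP-D3(BJ)/def2-SVP gave them, the barrier in free energy (harmonic, 1 M) above the reactant at its lowest located minimum in the gas phase is 44.0 kcal/mol at B3LYP-D3(BJ)/def2-SVP, 40.2 kcal/mol at M06-2X/6-31G(d), 39.1 kcal/mol at PBE0-D3(BJ)/def2-SVP, 41.8 kcal/mol at ωB97X-D/def2-SVP and 43.7 kcal/mol at ωB97X-D/def2-TZVP. The blind forecast of 35.0 kcal/mol for the barrier in free energy (harmonic, 1 M) above the reactant at its lowest located minimum at ωB97X-D/def2-TZVP//B3LYP-D3(BJ)/def2-SVP in the gas phase lies 8.7 kcal/mol under the calculated value.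

Could the surrounding medium alter the height? Going from the gas phase to the SMD (solvation model based on density) continuum model of acetonitrile at B3LYP-D3(BJ)/def2-SVP, in electronic energy, moves the barrier, counted from the reactant at its lowest located minimum, by 0.6 kcal/mol, which counts as about the same. Next, going from the gas phase to the SMD (solvation model based on density) continuum model of toluene at B3LYP-D3(BJ)/def2-SVP, in electronic energy, moves the barrier, counted from the reactant at its lowest located minimum, by 0.6 kcal/mol, which counts as about the same.

Now the geometry, which asks what each bond looks like at the top of the climb. At the two ends of the path the calculation holds B4-C3 at 1.57 Å at the reactant end of the path and B4-C7 at 1.58 Å at the product end of the path. The optimised saddle point has B4-C7 at 1.83 Å at the transition state. The forecast of 2.08 Å for B4-C7 is 0.25 Å longer than the calculated value. For the bond that breaks, the same structure shows B4-C3 at 1.92 Å. The forecast of 2.22 Å for B4-C3 is 0.30 Å longer than the calculated value. Which of the two distances is the greater? B4-C3 at the transition state, 1.92 Å, is longer than B4-C7, 1.83 Å.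

Distances come in ångström, and the sceptic still has to ask how much bonding they carry. Bond orders are Wiberg bond orders in the IAO basis and charges are IAO charges, at B3LYP-D3(BJ)/def2-SVP. Does charge gather on boron as it travels? The calculation has B4 with a charge of 0.50 e at the reactant end of the path, against B4 with a charge of 0.50 e at the transition state. At the chain end that boron leaves stands C3 with a charge of -0.40 e at the reactant end of the path, against C3 with a charge of -0.34 e at the transition state. At the carbon it reaches stands C7 with a charge of -0.16 e at the reactant end of the path, against C7 with a charge of -0.22 e at the transition state.

How far has each bond come at the saddle point? The two bonds to boron carry a bond order of 0.50 for B4-C7 and a bond order of 0.44 for B4-C3. Along the chain the values are a bond order of 1.33 for C3-C1 and a bond order of 1.19 for C1-C7. B4-C7 has covered 53% of the way to its product bond order. B4-C3 has covered 55% of the way to its product bond order. B4-C3 and B4-C7 are about equally far along at the transition state, with a synchronicity of 0.98 at the transition state. The two forming and breaking bonds have made 54% of their change in bond order on average at the transition state. Along the path the bonds change in one stage. The blind forecast that the transition state would be late does not hold: the transition state is central.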